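Which bonds have to be made and broken in `C[C:2]1=[C:9](F)[CH2:7][N:1]=[N:5][CH2:8]1>>C[C:2]([C:9](F)=[CH2:7])=[CH2:8].[N:1]#[N:5]`, and what barrier does the calculation give for this step?

The step drawn here, read from left to right, is a retro-Diels-Alder loss of dinitrogen from a 3,6-dihydropyridazine to a diene.

C7-N1 and C8-N5 are the two bonds that break, and no pair of atoms that is unbonded in the reactant ends up bonded. The remaining changes are changes of order between atoms that stay joined: C7-C9 rises to a double bond, C2-C8 rises to a double bond, N5-N1 rises to a triple bond and C9-C2 drops to a single bond.

The reactant `C[C:2]1=[C:9](F)[CH2:7][N:1]=[N:5][CH2:8]1` is a six-membered ring of four carbon atoms and two nitrogen atoms. Going round it, the atoms run C2, C9, C7, N1, N5, C8, and C8 closes the ring back to C2. It holds two double bonds, C9-C2 between carbon atoms and N5-N1 between the nitrogen atoms. One methylene carbon links them on each side: C7 joins C9 to N1, and C8 joins C2 to N5. C9 bears a fluorine atom and C2 a methyl group; these are the only substituents on the ring, and no atom has a formal charge. The two breaking bonds therefore differ in their surroundings: C7-N1 has its carbon next to the fluorine-bearing C9, and C8-N5 has its carbon next to the methyl-bearing C2.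

The ring is gone in the products: `[CH2:8]=[C:2](C)[C:9](=[CH2:7])F` is an open chain whose two double bonds, with methylene ends C7 and C8, are joined through C9-C2, and N1 and N5 leave as dinitrogen, `N#N`.

The geometries come from B3LYP-D3(BJ)/def2-SVP; the barriers, electronic energies in the gas phase, count from the reactant at its lowest located minimum. Between M06-2X/def2-TZVP and ωB97M-V/def2-TZVP this step's barrier moves by +0.9 kcal/mol: from 12.8 kcal/mol to 13.7 kcal/mol. In its class, 326 steps computed alike, the same change comes to +1.1 kcal/mol in the median and to between +0.9 kcal/mol and +1.5 kcal/mol in eight of ten: this step lies at the lower edge of that span. A next step of this class computed alike: its barrier at M06-2X/def2-TZVP plus the class's median, give or take 0.4 kcal/mol, is what to expect at ωB97M-V/def2-TZVP: it held in eight of ten or more of these steps. This step's own sum, 13.9 kcal/mol, misses its barrier at ωB97M-V/def2-TZVP by 0.2 kcal/mol: within the allowance.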